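`CC(C)/[CH:1]=[CH:3]/[CH2:5][N+:7](C)(C)[O-:4]>>CC(C)[C@H:1]([CH:3]=[CH2:5])[O:4][N:7](C)C`

`C[N+:7](C)([O-:4])[CH2:5]/[CH:3]=[CH:1]/C1CC1>>C[N:7](C)[O:4][C@@H:1](C1CC1)[CH:3]=[CH2:5]`

The two reactions drawn here belong to one class: read from left to right, each is a [2,3]-Meisenheimer rearrangement of an allylic amine oxide.

The isopropyl member and the cyclopropyl member share everything at the reacting end. Each starting molecule has N7 carrying two methyl groups and a formal positive charge, with O4 attached and carrying the formal negative charge. N7 is also joined to C5, a methylene carbon, and from C5 the chain runs through C3 to C1, with a double bond between C3 and C1.

In the same step, C1-O4 forms and C5-N7 breaks, while the nitrogen-oxygen bond stays in place. C1-C3 drops to a single bond and C3-C5 rises to a double bond.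

The one change is the group on C1: an isopropyl group in the isopropyl member, a cyclopropyl group in the cyclopropyl member. It sits directly on a reacting atom, the carbon that takes the new bond to O4. The cyclopropyl group is a ring of three carbons. The isopropyl group is an open branch, two methyl groups on one carbon.

Each product is neutral, with a dimethylamino group on O4. O4 is bonded to C1, which also holds a hydrogen, the changed group and a vinyl group made of C3 and C5.

Gaps of 1.0 kcal/mol or less are left uncalled; no structure is optimised anew in the solvent model: the geometries are the gas-phase ones; every barrier below is an electronic energy at B3LYP-D3(BJ)/def2-SVP; the zero of both barriers is the reactant at its lowest located minimum.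

In the gas phase one finds a barrier of 9.9 kcal/mol for the isopropyl member and of 9.9 kcal/mol for the cyclopropyl member, alike to the tenth and so too close to call.

In a conductor-like polarizable continuum model of acetonitrile, the isopropyl member has a barrier of 16.2 kcal/mol and the cyclopropyl member one of 14.9 kcal/mol; the gap is 1.3 kcal/mol, and the lower barrier is the cyclopropyl member's.

Between the gas phase and the conductor-like model of acetonitrile the two barriers move by +6.3 kcal/mol (the isopropyl member) and +5.0 kcal/mol (the cyclopropyl member); the gap between the two, counted as the cyclopropyl member's barrier less the isopropyl member's, changes from 0.0 kcal/mol to -1.3 kcal/mol, by 1.3 kcal/mol.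

Over 128 counted pairs, made of 81 reactions of this class, by size, the median move is 4.5 kcal/mol for a barrier and 0.8 kcal/mol for a gap, and eight gaps of ten move by 1.3 kcal/mol or less; of the 64 pairs whose gap is called in the gas phase, the order in the conductor-like model of acetonitrile is the same in 56, the reverse in none and too close to call in 8; this pair is among those counted.

Should a further pair of this class come up, the gap in the gas phase carries over to the conductor-like model of acetonitrile as it is, within 1.3 kcal/mol in eight cases of ten; the barriers themselves move at least twice as far: 4.5 kcal/mol in the median against 0.8 kcal/mol; what is counted is what the change of medium does to a pair's gap, not the error of the continuum model.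

The gap of this pair moves by 1.3 kcal/mol, which lies within the 1.3 kcal/mol that covers eight cases of ten; in the gas phase the two are too close to call; in the conductor-like model of acetonitrile the cyclopropyl member has the lower barrier.

How often such an estimate holds was counted on some computed cases of the class; for further cases it may hold less often.

Outside that comparison, on the same geometries, the more reliable ωB97M-V/def2-TZVP gives gas-phase barriers of 20.1 kcal/mol for the cyclopropyl member and 21.2 kcal/mol for the isopropyl member. By those values the cyclopropyl member has the lower barrier.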